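The bonds to be made and broken in `Fc1ccc([C:3]2=[CH:7][CH2:9][CH2:5]2)cc1>>Fc1ccc([C:3]([CH:7]=[CH2:9])=[CH2:5])cc1` lie among four labelled carbons: C9-C5 breaks, C9-C7 and C3-C5 each rise to a double bond, and C7-C3 drops to a single bond. As drawn, from left to right, this step is an electrocyclic ring opening of a cyclobutene. The reactant is a four-membered carbocycle whose ring runs C3, C7, C9, C5 and closes through the bond from C5 back to C3. Its one ring double bond is C7-C3. C3 carries no hydrogen: its three neighbours are C7, C5 and the ipso carbon of a benzene ring, and the para position of that benzene ring bears fluorine. C7 is a vinylic methine, with one hydrogen, and is bonded to C3 and C9. C9 and C5 are both methylene carbons, joined to each other by the single bond C9-C5, the ring bond that shares no atom with C7-C3. The aryl group thus stands on one end of the ring double bond, while the other end, C7, bears hydrogen as its sole substituent. Neither methylene carbon carries a substituent. All four reacting atoms are ring atoms of the reactant. The benzene ring and its carbon-fluorine bond stand outside the list of changing bonds, and each hydrogen stays on the carbon that holds it in the drawing. Reactant and product are isomers, with the same atoms on both sides. The product is an open-chain diene: C3-C5 is a new double bond ending in a terminal methylene at C5, C9-C7 is a new double bond ending in a terminal methylene at C9, and the single bond C7-C3 joins the two. C3 bears the aryl group at an inner position of the diene. In this class one molecule passes through the saddle point; level, geometries and harmonic frequencies: B3LYP-D3(BJ)/def2-SVP, gas phase; both barriers count from the reactant at its lowest located minimum. Vibrations keep half a quantum each even at absolute zero: the zero-point energy; its change on the way to the saddle point goes into the barrier. In electronic energy 35.5 kcal/mol, with zero-point energy 33.7 kcal/mol: this reaction's correction comes to -1.8 kcal/mol. 208 reactions counted for the class: a median correction of -1.8 kcal/mol, four in five between -2.1 kcal/mol and -1.6 kcal/mol. Taking 1.8 kcal/mol off the electronic barrier of each of these reactions gave the one with zero-point energy to within 0.3 kcal/mol in at least four cases in five: the margin to keep. Here: 35.5 kcal/mol less 1.8 kcal/mol leaves 33.7 kcal/mol, against 33.7 kcal/mol computed: 0.0 kcal/mol apart, inside the margin.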